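For the step `C[N+:2](C)(C)[N-:1][C:4](=[O:8])[CH2:6]C#N>>C[N:2](C)C.N#C[CH2:6][N:1]=[C:4]=[O:8]`, how high is the barrier at each level of theory applied to the optimised structures, and how far does each number lie from that of the level used for the geometries?

One bond forms, C6-N1, and two bonds break, C6-C4 and N1-N2. C4-N1 rises to a double bond. In the reactant `C[N+:2](C)(C)[N-:1][C:4](=[O:8])[CH2:6]C#N`, N2 carries three methyl groups and a formal positive charge, while N1 carries a formal negative charge and is bonded to the acyl carbon C4. C4 holds O8 and the methylene carbon C6, and C6 carries the cyano group. On the right stand two molecules: the amine `C[N:2](C)C`, which keeps N2 and its three methyl groups, and `N#C[CH2:6][N:1]=[C:4]=[O:8]`, where the methylene carbon C6 is bonded to N1, and C4 is bonded to N1 and O8. The step drawn here, read from left to right, is a Curtius-type rearrangement of an N-acyl aminimide, the carbon group passing from the acyl carbon to nitrogen as the tertiary amine leaves.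

The saddle point and the minima on both sides were optimised at B3LYP-D3(BJ)/def2-SVP in the gas phase. Every other level enters as a single point on those structures. Three questions are open. What height does the saddle point have over the reactant at each level? What does the energy between the two sides come to at each level? And in which direction, and by how much, does each barrier stand apart from the one at the level of the optimisation?

Energies are given in electronic energy at B3LYP-D3(BJ)/def2-SVP in the gas phase, unless something else is named, and a barrier is counted from the reactant at its lowest located minimum. On that footing, the step has a barrier of 35.8 kcal/mol in electronic energy above the reactant at its lowest located minimum at B3LYP-D3(BJ)/def2-SVP in the gas phase. Next stands a barrier of 34.4 kcal/mol in electronic energy above the reactant at its lowest located minimum at B3LYP/def2-SVP//B3LYP-D3(BJ)/def2-SVP in the gas phase. With the functional of the optimisation on a second basis set, the step has a barrier of 33.4 kcal/mol in electronic energy above the reactant at its lowest located minimum at B3LYP-D3(BJ)/def2-TZVP//B3LYP-D3(BJ)/def2-SVP in the gas phase. Turning to a second functional, the calculation yields a barrier of 42.7 kcal/mol in electronic energy above the reactant at its lowest located minimum at M06-2X/6-311+G(d,p)//B3LYP-D3(BJ)/def2-SVP in the gas phase. The same functional on another basis set brings a barrier of 42.6 kcal/mol in electronic energy above the reactant at its lowest located minimum at M06-2X/def2-TZVP//B3LYP-D3(BJ)/def2-SVP in the gas phase. A third functional completes the series, with a barrier of 38.9 kcal/mol in electronic energy above the reactant at its lowest located minimum at PBE0-D3(BJ)/def2-TZVP//B3LYP-D3(BJ)/def2-SVP in the gas phase.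

The second question concerns the balance between the two sides of the arrow. The level of the optimisation brings a reaction energy of -10.5 kcal/mol in electronic energy between the separate, relaxed molecules of the two sides at B3LYP-D3(BJ)/def2-SVP in the gas phase. The first single point has a reaction energy of -17.6 kcal/mol in electronic energy between the separate, relaxed molecules of the two sides at B3LYP/def2-SVP//B3LYP-D3(BJ)/def2-SVP in the gas phase, and the second has a reaction energy of -11.4 kcal/mol in electronic energy between the separate, relaxed molecules of the two sides at B3LYP-D3(BJ)/def2-TZVP//B3LYP-D3(BJ)/def2-SVP in the gas phase. The second functional yields a reaction energy of -6.1 kcal/mol in electronic energy between the separate, relaxed molecules of the two sides at M06-2X/6-311+G(d,p)//B3LYP-D3(BJ)/def2-SVP in the gas phase on its first basis set. On its second basis set it yields a reaction energy of -7.9 kcal/mol in electronic energy between the separate, relaxed molecules of the two sides at M06-2X/def2-TZVP//B3LYP-D3(BJ)/def2-SVP in the gas phase. The third functional has a reaction energy of -7.9 kcal/mol in electronic energy between the separate, relaxed molecules of the two sides at PBE0-D3(BJ)/def2-TZVP//B3LYP-D3(BJ)/def2-SVP in the gas phase.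

The third question takes the barriers again, level by level, in the same order. To begin, going from B3LYP-D3(BJ)/def2-SVP to B3LYP/def2-SVP//B3LYP-D3(BJ)/def2-SVP, in electronic energy in the gas phase, lowers the barrier, counted from the reactant at its lowest located minimum, by 1.4 kcal/mol. Next, going from B3LYP-D3(BJ)/def2-SVP to B3LYP-D3(BJ)/def2-TZVP//B3LYP-D3(BJ)/def2-SVP, in electronic energy in the gas phase, lowers the barrier, counted from the reactant at its lowest located minimum, by 2.4 kcal/mol. For the second functional, going from B3LYP-D3(BJ)/def2-SVP to M06-2X/6-311+G(d,p)//B3LYP-D3(BJ)/def2-SVP, in electronic energy in the gas phase, raises the barrier, counted from the reactant at its lowest located minimum, by 6.9 kcal/mol. On its second basis set, going from B3LYP-D3(BJ)/def2-SVP to M06-2X/def2-TZVP//B3LYP-D3(BJ)/def2-SVP, in electronic energy in the gas phase, raises the barrier, counted from the reactant at its lowest located minimum, by 6.8 kcal/mol. To end the series, going from B3LYP-D3(BJ)/def2-SVP to PBE0-D3(BJ)/def2-TZVP//B3LYP-D3(BJ)/def2-SVP, in electronic energy in the gas phase, raises the barrier, counted from the reactant at its lowest located minimum, by 3.1 kcal/mol.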